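Here is the whole step; read it slowly with me: `COc1ccc([C:3]2=[CH:5][CH:4]=[CH:1][C@@H:9]2[SiH3:8])cc1>>COc1ccc([C:3]2=[CH:9][C@@H:1]([SiH3:8])[CH:4]=[CH:5]2)cc1`. The forecaster thought at once of a group on the move: the silyl group on the saturated ring carbon C9 would slide to the neighbouring carbon C1, and the ring double bonds would shift by one position. As drawn, from left to right, this step is a [1,5]-sigmatropic shift of a silyl group around a cyclopentadiene ring.

What can you read off the drawing yourself? The ring has five carbons. C9 carries the silyl group and is joined to C3, which bears the methoxyphenyl group, and C1 is the other ring neighbour of C9. Going from left to right, Si8-C9 breaks and Si8-C1 forms. C9-C3 rises to a double bond, and so does C4-C5, while C1-C4 and C5-C3 each drop to a single bond.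

How hard should that be? The forecaster argued that silicon was well suited to this migration. It reasoned that the carbon-silicon bond was long, polarisable and easily stretched, and it thought that silicon could take up electron density while bridging the two carbons. The forecaster concluded that the barrier should be easy to cross.

And the shape of the saddle point? The forecaster reasoned that reactant and product were nearly degenerate isomers, and it concluded that the transition state should be close to symmetric. Both carbon-silicon bonds were expected to be stretched beyond a normal single bond. The forecaster expected Si8-C1 to come out slightly longer than Si8-C9, since the aryl group on C3 should stabilise positive character near C9. The forecaster judged the position of the transition state central.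

Now to the calculation, beginning with the energy. What follows is electronic energy at ωB97M-V/def2-TZVP on geometries from B3LYP-D3(BJ)/def2-SVP in the gas phase wherever nothing else is named, with each barrier counted from the reactant at its lowest located minimum. How high is the climb? Keeping the structures of the saddle point and of the minima on both sides as B3LYP-D3(BJ)/def2-SVP gave them, the barrier in electronic energy above the reactant at its lowest located minimum in the gas phase is 15.0 kcal/mol at B3LYP-D3(BJ)/def2-SVP, 14.4 kcal/mol at B3LYP/6-31G(d), 12.9 kcal/mol at M06-2X/6-311+G(d,p), 13.7 kcal/mol at ωB97X-D/def2-TZVP and 12.9 kcal/mol at ωB97M-V/def2-TZVP. The blind forecast of 14.0 kcal/mol for the barrier in electronic energy above the reactant at its lowest located minimum at ωB97M-V/def2-TZVP//B3LYP-D3(BJ)/def2-SVP in the gas phase lies 1.1 kcal/mol over the calculated value and counts as a hit.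

And the step as a whole? It carries a reaction energy of 0.8 kcal/mol in electronic energy between the separate, relaxed molecules of the two sides at ωB97M-V/def2-TZVP//B3LYP-D3(BJ)/def2-SVP in the gas phase.

Next, look at the saddle point itself. The calculation has a single imaginary frequency of 362i cm-1, and the path has a single stage. Take the bond that breaks. Along the path you meet an Si8-C9 distance of 1.92 Å at the reactant end of the path and then an Si8-C9 distance of 2.15 Å at the transition state. The forecast of 2.30 Å for Si8-C9 is 0.15 Å longer than the calculated value and counts as a hit.

Now take the bond that forms. Here the optimised structures give an Si8-C1 distance of 1.92 Å at the product end of the path and an Si8-C1 distance of 2.13 Å at the transition state. The forecast of 2.36 Å for Si8-C1 is 0.23 Å longer than the calculated value. Set the two side by side for yourself: Si8-C1 at the transition state, 2.13 Å, and Si8-C9, 2.15 Å, are about the same.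

How far have the bonds come? Bond orders are Wiberg bond orders in the IAO basis and charges are IAO charges, at B3LYP-D3(BJ)/def2-SVP. At silicon, the saddle point shows a bond order of 0.45 for Si8-C1 at the transition state and a bond order of 0.42 for Si8-C9. What about the ring? There you find a bond order of 1.31 for C9-C3 and a bond order of 1.47 for C4-C5. Beside them stand a bond order of 1.32 for C1-C4 and a bond order of 1.37 for C5-C3.

Back at silicon, Si8-C1 has made 53% of its change in bond order, and Si8-C9 has made 51% of its change in bond order. On average the two forming and breaking bonds stand at 52% of their change in bond order. Where, then, does the transition state stand? The blind forecast that the transition state would be central holds: the transition state is central.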